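`C/[N+:3]([CH2-:6])=[CH:8]/[C:1](C)=O.C/[CH:2]=[CH:4]/OC(F)(F)F`

Both reactions start from the same dipole, `[CH2-:6]/[N+:3](C)=[CH:8]\[C:1](C)=O`, with C6 as its methylene end, N3 as its middle atom and C8 as the carbon that carries the acetyl group. Both partners are alkenes with a methyl group on C2. For the trifluoromethoxy member the whole step is drawn as `C/[N+:3]([CH2-:6])=[CH:8]/[C:1](C)=O.C/[CH:2]=[CH:4]/OC(F)(F)F>>C[N:3]1[CH2:6][C@@H:4](OC(F)(F)F)[C@H:2](C)[C@H:8]1[C:1](C)=O`. Two bonds form, C8-C2 and C6-C4, and C2-C4 and N3-C8 each drop to a single bond. Each drawn product holds a five-membered ring with one nitrogen in it.

What differs? Only the group on C4. One alkene is `C/[CH:2]=[CH:4]/OC(F)(F)F`, with the trifluoromethoxy group joined to C4 through oxygen. The other is `C/[CH:2]=[CH:4]/CC#N`, with the cyanomethyl group joined to C4 through carbon. C4 is an atom that gains a bond, and C2 stands next to it. What does this one change do to the barrier? Does it reach the forming bonds at the transition state?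

The barrier comes first. For the energies in this comparison, unless the sentence names something else, read every energy as electronic energy at ωB97M-V/def2-TZVP on geometries from B3LYP-D3(BJ)/def2-SVP in the gas phase and every barrier as measured from the separated molecules. The members are compared by their endo transition states, and the exo ones are left out. Endo and exo go by the alkene's methyl group here, and not by the group that is varied. Going from one group to the other, from the trifluoromethoxy member to the cyanomethyl member the barrier in electronic energy above the separated molecules at ωB97M-V/def2-TZVP//B3LYP-D3(BJ)/def2-SVP in the gas phase goes down by 2.1 kcal/mol, from 8.4 kcal/mol to 6.3 kcal/mol.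

Where on the path do the two transition states stand? In the calculation, the transition state is early in both members.

Which bond should be looked at now? C6-C4 ends on the carbon that carries the change, and C8-C2 comes next to it. In the optimised structures, C6-C4 at the transition state of the trifluoromethoxy member, 2.23 Å, is shorter than C8-C2, 2.50 Å. For the other group, C8-C2 at the transition state of the cyanomethyl member, 2.50 Å, is longer than C6-C4, 2.22 Å.

Do the two members part at these two bonds? For this question, by bond order is meant the Wiberg bond order in the IAO basis, at B3LYP-D3(BJ)/def2-SVP. Bond by bond, the two members are about the same in the C8-C2 distance, the C6-C4 distance, the share of its change in bond order that C8-C2 has made and the share of its change in bond order that C6-C4 has made, all at the transition state.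

Where does each step end? With the ring closed, the reaction energy in electronic energy between the separate, relaxed molecules of the two sides at ωB97M-V/def2-TZVP//B3LYP-D3(BJ)/def2-SVP in the gas phase for the cyanomethyl member, -57.8 kcal/mol, is higher than that for the trifluoromethoxy member, -58.9 kcal/mol.

How do the two barriers stand at the level of the geometries? The barrier in electronic energy above the separated molecules at B3LYP-D3(BJ)/def2-SVP in the gas phase for the cyanomethyl member, 1.6 kcal/mol, is lower than that for the trifluoromethoxy member, 4.5 kcal/mol.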